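Which groups sit on the reacting atoms in `c1ccc([C:4]#[N+:9][S-:8])cc1.N#CC[CH:1]=[CH2:3]>>N#CC[C@@H:1]1[C:4](c2ccccc2)=[N:9][S:8][CH2:3]1`? On the left, C4 carries a phenyl group and a triple bond to N9, and N9 bears the formal positive charge. S8 is joined to N9 and bears the formal negative charge. In the second molecule, C1 holds one hydrogen and a methylene group that carries the cyano group, while C3 is a bare methylene end.

What must change between the two sides? Two bonds form, C4-C1 and S8-C3. C1-C3 drops to a single bond. C4-N9 is drawn triple on the left and double on the right. The product carries a five-membered ring with one sulfur and one nitrogen in it.

The step drawn here, read from left to right, is a 1,3-dipolar cycloaddition of a nitrile sulfide to an alkene.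

Where do the structures come from? The saddle point and the minima on both sides were optimised at B3LYP-D3(BJ)/def2-SVP. Two further levels enter as single points on those geometries.

What does going to each of those levels do to the barrier? Energies are given in electronic energy at B3LYP-D3(BJ)/def2-SVP in the gas phase and a barrier is counted from the separated molecules, unless something else is named. Set against B3LYP-D3(BJ)/def2-SVP, PBE0-D3(BJ)/def2-TZVP//B3LYP-D3(BJ)/def2-SVP raises the barrier, counted from the separated molecules, by 1.4 kcal/mol; both barriers are in electronic energy in the gas phase. With the second single point, set against B3LYP-D3(BJ)/def2-SVP, ωB97X-D/def2-SVP//B3LYP-D3(BJ)/def2-SVP raises the barrier, counted from the separated molecules, by 3.6 kcal/mol; both barriers are in electronic energy in the gas phase.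

How high, then, does the saddle point stand above the two starting molecules at each level? For this step, the barrier in electronic energy above the separated molecules in the gas phase, always with the saddle point and the minima on both sides as optimised at B3LYP-D3(BJ)/def2-SVP, comes to 5.0 kcal/mol at B3LYP-D3(BJ)/def2-SVP, 6.4 kcal/mol at PBE0-D3(BJ)/def2-TZVP and 8.6 kcal/mol at ωB97X-D/def2-SVP.

And what separates the open-chain partners from the five-membered ring at the end of the step? The geometry's own level places a reaction energy that comes to -44.6 kcal/mol between the separate, relaxed molecules of the two sides, in electronic energy at B3LYP-D3(BJ)/def2-SVP in the gas phase. The first single point gives a reaction energy that comes to -52.3 kcal/mol between the separate, relaxed molecules of the two sides, in electronic energy at PBE0-D3(BJ)/def2-TZVP//B3LYP-D3(BJ)/def2-SVP in the gas phase. The second single point gives a reaction energy that comes to -51.5 kcal/mol between the separate, relaxed molecules of the two sides, in electronic energy at ωB97X-D/def2-SVP//B3LYP-D3(BJ)/def2-SVP in the gas phase.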